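The groups on the reacting atoms can be read straight off `C[C:1]#[N+:6][C-:7](C1CCC1)[CH:2]=[C:4](C)[CH3:10]>>C/[CH:1]=[N:6]/[C:7](C1CCC1)=[CH:2]\[C:4](C)=[CH2:10]`. The step drawn here, read from left to right, is a [1,6] shift of hydrogen from a methyl group, cis to the dipole on the far carbon of the vinyl group, to the nitrile carbon of a C-vinyl nitrile ylide, giving a 2-azatriene. In the ylide, the nitrile carbon C1 carries a methyl group, and N6 next to it bears the positive charge. C7 bears the negative charge and a four-membered cyclobutyl ring, and it is bonded to C2, a vinyl carbon with one hydrogen. The other vinyl carbon, C4, carries two methyl groups; one of them is C10, which holds H10. The chain from C10 to C1 runs through C4, C2, C7 and N6. H10-C10 breaks and H10-C1 forms in the same step. C10-C4 rises to a double bond, C4-C2 drops to a single bond, and C2-C7 rises to a double bond. The product carries neither formal charge: C1 now bears the former H10 beside its methyl group and has a double bond to nitrogen where the triple bond stood, and C10 is a methylene end. Gas phase, electronic energies, barriers from the reactant at its lowest located minimum; the geometries come from B3LYP-D3(BJ)/def2-SVP. The barrier of this step: 11.8 kcal/mol at B3LYP/def2-SVP; 11.2 kcal/mol at B3LYP-D3(BJ)/def2-SVP; the move, -0.6 kcal/mol. In its class 166 steps are computed alike, median move -1.9 kcal/mol; eight of ten are found in the span from -3.2 kcal/mol to -0.7 kcal/mol: this step lies over the upper end of that span. What carries over to a next step computed alike is the barrier at B3LYP/def2-SVP plus the class's median, with an allowance of 1.3 kcal/mol, as an estimate of the barrier at B3LYP-D3(BJ)/def2-SVP: of the steps counted, eight of ten or more bear that out. Before anything is added, this step's two barriers stand 0.6 kcal/mol apart; the sum with the median is 9.9 kcal/mol, 1.3 kcal/mol the distance left: within the allowance; on this step the median added makes the miss larger, not smaller; the allowance is the longer of the span's two sides from the median, so a step beyond the end nearer the median can still lie within the allowance. This step is one of the 166 steps counted.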